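Only one substituent stands near the reacting atoms in the reaction as drawn, `O=[C:5]=[CH2:6].COC=[C:2]=[O:8]>>CO/C=[C:2]1\[CH2:6][C:5](=O)[O:8]1`: a methoxy group, on the carbon joined to C2. C2 is the central carbon of its cumulene, double-bonded to O8 on one side and to that methoxy-bearing carbon on the other. C5 is the central carbon of the other cumulene, double-bonded to its own oxygen and to C6, a bare methylene end with two hydrogens.

As drawn, from left to right, this step is a [2+2] cycloaddition of two ketenes to a 4-alkylidene beta-lactone (the diketene type).

Two bonds form, C6-C2 and C5-O8. C6-C5 drops to a single bond, and C2-O8 drops to a single bond. The product as drawn holds a four-membered ring with an exocyclic double bond. Its ring atoms are C2, C6, C5 and O8. C5 keeps its oxygen as the ring carbonyl, and C2 stays double-bonded to the methoxy-bearing carbon, which now lies outside the ring.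

From the structures one would expect the methylene end C6 to attack the central carbon C2 as the natural first event. The forecaster pictured C6 as the carbon that gives and C2 as the carbon that accepts. That attack should leave enolate-like charge on O8 and acylium-like character at C5. O8 would then swing onto C5 and close the ring. C6-C2 should therefore run clearly ahead of C5-O8. The second bond should still be long at the transition state. The path should then have two stages through its single barrier. The forecaster reasoned that C6-C2 would be well on and C5-O8 scarcely begun, and it concluded that the transition state would sit about midway.

The forecaster reasoned that the methoxy group would make C2 a somewhat poorer electrophile. It argued that the same group would also stabilize the enol ether of the product and the partial positive character at the carbon that bears it, but it was mistaken about that carbon, which attack on C2 would leave enolate-like rather than cation-like. It judged that these effects would roughly cancel. The forecaster expected a barrier like that of plain ketene dimerization. It expected the forming four-membered ring and the twisting of two pi systems out of conjugation to set its height.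

The calculation now takes over from the structures. The level is B3LYP-D3(BJ)/def2-SVP in the gas phase and the energies are given in electronic energy, unless something else is named; a barrier is counted from the complex of the two partners. Bond orders are Wiberg bond orders in the IAO basis.

The path is followed from the reactant end, over the stretch in which the bonds change. The two distances to watch are C6-C2 and C5-O8, between atoms that are unbonded in the drawn reactants. 2% into the stretch of the path in which the bonds change, the electronic energy at B3LYP-D3(BJ)/def2-SVP in the gas phase stands at 6.6 kcal/mol above the complex of the two partners; C6-C2 is 2.48 Å long (bond order 0.10), C5-O8 is 2.98 Å long (0.02).

Where does the transition state lie on that stretch? The transition state comes at 47% of the stretch of the path in which the bonds change. The blind forecast that the transition state would be central holds: judged by how far the bond changes have come, the transition state is central.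

How high does it stand? The climb to it comes out as a 17.4 kcal/mol barrier in electronic energy above the complex of the two partners at B3LYP-D3(BJ)/def2-SVP in the gas phase. Beside this stands an 18.8 kcal/mol barrier in electronic energy above the complex of the two partners at ωB97M-V/def2-TZVP//B3LYP-D3(BJ)/def2-SVP in the gas phase. On that height, the blind forecast of 27.0 kcal/mol for the barrier in electronic energy above the complex of the two partners at B3LYP-D3(BJ)/def2-SVP in the gas phase came out 9.6 kcal/mol too high.

The next place to look lies just beyond the saddle point, with the same two distances in view. 50% into the stretch of the path in which the bonds change, the electronic energy at B3LYP-D3(BJ)/def2-SVP in the gas phase stands at 17.3 kcal/mol above the complex of the two partners; C6-C2 is 1.59 Å long (bond order 0.79), C5-O8 is 2.38 Å long (0.19). At 50% of that stretch the path is not yet at its end: the energy there lies 48.0 kcal/mol above the minimum at the product end of the path. The whole step carries a reaction energy of -30.7 kcal/mol in electronic energy between the minima at the two ends of the path at B3LYP-D3(BJ)/def2-SVP in the gas phase.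

Do the two new bonds change together or one after the other? C6-C2 is half changed at 30% of the stretch of the path in which the bonds change, and C5-O8 is half changed at 71% of that stretch. For the sequence, the blind forecast that C6-C2 would change before C5-O8 along the path holds: along the path C6-C2 changes before C5-O8.

One question remains, the shape of the path. The forecast that the path would run in two stages does not hold: the path has a single stage.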